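Take the alkene in `CNC(=O)[CH:10]=[CH2:3].C[C:9](=[O:4])[O:5][OH:7]>>CNC(=O)[C@H:10]1[CH2:3][O:7]1.C[C:9]([OH:4])=[O:5]`: which groups sit on its two reacting carbons? C10 carries one hydrogen and an amide group whose nitrogen bears a methyl group, and C3 is a methylene end. The step drawn here, read from left to right, is an epoxidation of an alkene by a peracid (the Prilezhaev reaction). What do you see in the other reactant? `C[C:9](=[O:4])[O:5][OH:7]` is peracetic acid: C9 bears a methyl group, a double bond to O4 and a single bond to O5, and O5 is joined to O7, which holds H7. Now turn to the product side. `CNC(=O)[C@H:10]1[CH2:3][O:7]1` is an epoxide, an amide with a three-membered ring. You can also read a stereocentre there: C10 has four different groups on it. Which bonds are new? C3-O7 and C10-O7 form, O7 passes from O5 to the two alkene carbons, and C3-C10 drops to a single bond. Which bonds are gone? O7-O5 breaks, and O7-H7 breaks as well: H7 passes from O7 to O4, where H7-O4 forms. What has become of the peracid? `C[C:9](=[O:5])[OH:4]` is acetic acid, in which O5-C9 rises to a double bond and C9-O4 drops to a single bond.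

By reaction energy is meant the difference between the separate, relaxed molecules of the two sides; the energies are electronic, in the gas phase; one set of geometries, optimised at B3LYP-D3(BJ)/def2-SVP, serves both levels. This step's reaction energy is -48.2 kcal/mol at B3LYP-D3(BJ)/def2-SVP and -50.1 kcal/mol at ωB97M-V/def2-TZVP: the reaction energy shifts by -1.9 kcal/mol. For this class (503 counted steps), the same change of level shifts the reaction energy by -2.0 kcal/mol in the median, by -2.8 kcal/mol to -1.4 kcal/mol in eight of ten; this step is among those counted and lies inside that span. On a further step of the class, the estimate of the reaction energy at ωB97M-V/def2-TZVP is the value at B3LYP-D3(BJ)/def2-SVP less 2.0 kcal/mol; 0.8 kcal/mol is the margin, that span's farthest reach from its median; it is the shift's spread that the margin measures: how near either level comes to the true value is another matter. On this step: -48.2 kcal/mol less 2.0 kcal/mol gives -50.2 kcal/mol; the value computed at ωB97M-V/def2-TZVP is -50.1 kcal/mol, 0.1 kcal/mol away, inside the margin.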